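`C[C:3](=[O:1])[N:2](c1ccc(C(F)(F)F)cc1)[SiH3:4]>>C/[C:3]([O:1][SiH3:4])=[N:2]\c1ccc(C(F)(F)F)cc1`

`C[C:3](=[O:1])[N:2](c1ccccc1)[SiH3:4]>>C/[C:3]([O:1][SiH3:4])=[N:2]\c1ccccc1`

Taken from left to right as drawn, the one reaction is a 1,3-shift of a silyl group from nitrogen to oxygen and so is the other.

Same in the trifluoromethyl member and the hydrogen member: the four labelled atoms O1, N2, C3 and Si4, plus a benzene ring bonded to N2. Left-hand side, for both members: an amide whose nitrogen N2 carries three things, namely the silyl group with its silicon Si4, the ring, and the carbonyl carbon C3. C3 bears a methyl group and is double-bonded to O1. Right-hand side, for both members: the silyl group now sits on O1, and N2 keeps the ring and is double-bonded to C3.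

Bond changes, once for both members. Si4-O1 forms; this bond is new on the right-hand side. Si4-N2 breaks and is gone there. N2-C3 rises to a double bond. C3-O1 drops to a single bond.

The one changed group is on the ring, at the carbon para to the ring carbon bonded to N2. The trifluoromethyl member has a trifluoromethyl group at that position, and the hydrogen member has a hydrogen. The position is the same on the left-hand and right-hand sides of each reaction. Note for later: this group stands on no atom whose bonds change, and next to none of them. It sits further off, with four ring carbons between it and N2.

Only the kind of energy changes; level and medium stay B3LYP-D3(BJ)/def2-SVP and the gas phase; which member has the lower, that is the more negative, reaction energy is said only for differences above 1.0 kcal/mol; structures are not part of the comparison: reactants and products are those of B3LYP-D3(BJ)/def2-SVP, and so are the harmonic frequencies; both reaction energies are defined alike: the difference between the reactant and the product, each at its lowest located minimum, with the left-hand side subtracted; the conditions behind a free energy are an ideal gas at 1 atm for each molecule, and 298.15 K.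

For the reaction energy in electronic energy the calculation returns 1.7 kcal/mol for the trifluoromethyl member and 3.0 kcal/mol for the hydrogen member: the trifluoromethyl member is lower in reaction energy by 1.3 kcal/mol.

In free energy the reaction energy of the trifluoromethyl member is 1.2 kcal/mol and that of the hydrogen member 3.5 kcal/mol, so that the trifluoromethyl member lies 2.3 kcal/mol lower.

Run the hydrogen member's reaction forwards and the trifluoromethyl member's backwards, on paper: the energy of that exchange is the hydrogen member's reaction energy less the trifluoromethyl member's.

The trifluoromethyl member's reaction energy shifts by -0.5 kcal/mol between electronic energy and free energy; the hydrogen member's shifts by +0.5 kcal/mol; that takes the difference from +1.3 kcal/mol to +2.3 kcal/mol: a change of 1.0 kcal/mol.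

In this class, where 216 pairs of 160 reactions are counted, the median shift of a reaction energy is 0.9 kcal/mol in size, the median change of a difference 0.5 kcal/mol; eight in ten differences change by 1.0 kcal/mol or less; of 95 pairs with a lower member in electronic energy, that member is still the lower in free energy in 66, the other one in none, and the call is too close in 29; that count includes this pair.

In the case of one more pair from this class, no correction is applied: the difference in electronic energy is taken over in free energy, and eight times out of ten that misses by 1.0 kcal/mol or less; in 66 of the 95 ranked pairs the lower member stays the same; single reaction energies are shifted more, but less than twice as much: 0.9 kcal/mol against 0.5 kcal/mol in the median; the counts compare one setting with the other and give no verdict on the harmonic treatment.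

The rule, applied to this pair, misses by 1.0 kcal/mol, within the 1.0 kcal/mol allowed; the ranking is the same both times: the trifluoromethyl member lies lower in electronic energy and in free energy.

How often such an estimate holds was counted on some computed cases of the class; for further cases it may hold less often.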